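This discussion concerns one molecule and one path, and it begins at the reactant end of that path, with the ring closed: `FC(F)(F)[C:5]1=[N:7][C@H:1](c2ncco2)[CH2:8]1>>FC(F)(F)[C:5](/[N:7]=[CH:1]/c1ncco1)=[CH2:8]`. In the reactant, `FC(F)(F)[C:5]1=[N:7][C@H:1](c2ncco2)[CH2:8]1`, four atoms form a four-membered ring: C1, N7, C5 and C8. C5 carries the trifluoromethyl group and is joined to N7 by a double bond. C1 carries a hydrogen and a five-membered ring holding one oxygen and one nitrogen, and it is drawn as a stereocentre. C8 is a methylene carbon linking C1 and C5. In the product, `[CH2:8]=[C:5](/[N:7]=[CH:1]/c1ncco1)C(F)(F)F`, the same four atoms stand in an open chain, running C8, C5, N7, C1, and the five-membered ring on C1 and the trifluoromethyl group on C5 are drawn unchanged. N7 has C5 and C1 as its two neighbours on both sides of the reaction, and C5 has N7, C8 and the trifluoromethyl group as its neighbours on both sides.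

The step drawn here, read from left to right, is a four-electron ring opening of a 1-azetine.

Reading the two sides against each other, one bond breaks, C8-C1. C5-N7 drops to a single bond. N7-C1 rises to a double bond, and C8-C5 rises to a double bond. The stereocentre at C1 is gone on the product side, where the double bond between N7 and C1 is drawn with a defined geometry.

The bond orders are of Wiberg's kind, in the IAO basis and the charges are IAO charges. Barriers are counted from the minimum at the reactant end of the path; unless something else is named they are given in electronic energy, in the gas phase, at B3LYP-D3(BJ)/def2-SVP. The path has a single stage.

The bond to follow along the path is the ring bond C8-C1. Take C8-C1 at the opening of the account: 3% into the stretch of the path in which the bonds change, the electronic energy at B3LYP-D3(BJ)/def2-SVP in the gas phase stands at 11.7 kcal/mol above the minimum at the reactant end of the path; C8-C1 is 1.72 Å long (bond order 0.91).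

Where does the transition state lie? The transition state lies at 41% of the stretch of the path in which the bonds change. What are the length and bond order of C8-C1 at that point? 41% into the stretch of the path in which the bonds change, the electronic energy at B3LYP-D3(BJ)/def2-SVP in the gas phase stands at 28.2 kcal/mol above the minimum at the reactant end of the path; C8-C1 is 2.10 Å long (bond order 0.56). How high is the barrier on this path? The calculation finds a barrier in electronic energy above the minimum at the reactant end of the path at B3LYP-D3(BJ)/def2-SVP in the gas phase that comes to 28.2 kcal/mol. Beside it stands a barrier in electronic energy above the minimum at the reactant end of the path at ωB97M-V/def2-TZVP//B3LYP-D3(BJ)/def2-SVP in the gas phase that comes to 33.1 kcal/mol.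

How far has the bond change come at the transition state? Judged by how far the bond change has come at the transition state, 46% (under 40% early, over 60% late), the transition state is central; the per cent of the stretch says where it lies on the way, which is another measure. At what point of the stretch does C8-C1 reach half of its change? C8-C1 reaches half of its change at 44% of the stretch of the path in which the bonds change.

Back to C8-C1: 96% into the stretch of the path in which the bonds change, the electronic energy at B3LYP-D3(BJ)/def2-SVP in the gas phase stands at 8.0 kcal/mol above the minimum at the reactant end of the path; C8-C1 is 2.54 Å long (bond order 0.12). The point at 96% of that stretch is not the path's end: its energy stands 19.7 kcal/mol above the minimum at the product end of the path. The calculation gives a reaction energy in electronic energy between the minima at the two ends of the path at B3LYP-D3(BJ)/def2-SVP in the gas phase that comes to -11.7 kcal/mol.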